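`O=[N+]([O-])c1ccc([C:4]2=[CH:8][C@@:7]3(Cl)[C:11](=O)[O:1][C@@H:9]2[CH:3]=[CH:6]3)cc1`

The bonds at stake are C7-C11 and C9-O1, in the bridged ring drawn here: `O=[N+]([O-])c1ccc([C:4]2=[CH:8][C@@:7]3(Cl)[C:11](=O)[O:1][C@@H:9]2[CH:3]=[CH:6]3)cc1>>O=[C:11]=[O:1].O=[N+]([O-])c1ccc(-[c:4]2[cH:9][cH:3][cH:6][c:7](Cl)[cH:8]2)cc1`. Both break in the same step. C11 and O1 leave as carbon dioxide, and O1-C11 rises to a double bond. Nothing has to be joined between atoms that start apart: the carbons C4, C8, C7, C6, C3 and C9 are already linked in a ring, and they end as a benzene ring with chlorine still on C7.

Every member of the series runs this way. What differs is the group on C4. That carbon is bonded directly to C9, the carbon that gives up O1, and it is doubly bonded to C8. C7, the other carbon that gives up a bond, is reached from C4 through C8. As drawn, the six groups fall into three pairs. The 4-nitrophenyl and 4-(trifluoromethyl)phenyl groups are benzene rings with a substituent at the para position, as in `O=C1O[C@H]2C=C[C@]1(Cl)C=C2c1ccc(C(F)(F)F)cc1`. The 2-furyl and 2-thienyl groups are five-membered rings, and `O=C1O[C@H]2C=C[C@]1(Cl)C=C2c1ccco1` and `O=C1O[C@@H]2C=C[C@@]1(Cl)C=C2c1cccs1` are their reactants. The cyclopropyl and tert-butyl groups are saturated carbon groups, as in `CC(C)(C)C1=C[C@@]2(Cl)C=C[C@@H]1OC2=O`.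

How high is the barrier for each, and what goes along with it? For the energies below, barriers are counted from the reactant at its lowest located minimum; unless something else is named they are given in electronic energy, in the gas phase, at ωB97M-V/def2-TZVP//B3LYP-D3(BJ)/def2-SVP.

The barrier in electronic energy above the reactant at its lowest located minimum at ωB97M-V/def2-TZVP//B3LYP-D3(BJ)/def2-SVP in the gas phase for the 4-nitrophenyl member, 19.4 kcal/mol, and that for the cyclopropyl member, 19.6 kcal/mol, are about the same. Beside that, the barrier in electronic energy above the reactant at its lowest located minimum at ωB97M-V/def2-TZVP//B3LYP-D3(BJ)/def2-SVP in the gas phase for the 2-furyl member, 20.3 kcal/mol, and that for the 2-thienyl member, 19.9 kcal/mol, are about the same. Next comes a 19.6 kcal/mol barrier in electronic energy above the reactant at its lowest located minimum at ωB97M-V/def2-TZVP//B3LYP-D3(BJ)/def2-SVP in the gas phase for the tert-butyl member. Then comes a 19.1 kcal/mol barrier in electronic energy above the reactant at its lowest located minimum at ωB97M-V/def2-TZVP//B3LYP-D3(BJ)/def2-SVP in the gas phase for the 4-(trifluoromethyl)phenyl member. The members span a range of 1.2 kcal/mol between the lowest and the highest value of the barrier in electronic energy above the reactant at its lowest located minimum at ωB97M-V/def2-TZVP//B3LYP-D3(BJ)/def2-SVP in the gas phase in the series.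

Now the reaction energies, pair by pair. The benzene-ring pair gives a reaction energy for the 4-nitrophenyl member of -48.2 kcal/mol in electronic energy between the separate, relaxed molecules of the two sides at ωB97M-V/def2-TZVP//B3LYP-D3(BJ)/def2-SVP in the gas phase and a reaction energy for the 4-(trifluoromethyl)phenyl member of -47.9 kcal/mol in electronic energy between the separate, relaxed molecules of the two sides at ωB97M-V/def2-TZVP//B3LYP-D3(BJ)/def2-SVP in the gas phase. The five-membered rings give a reaction energy for the 2-furyl member of -47.0 kcal/mol in electronic energy between the separate, relaxed molecules of the two sides at ωB97M-V/def2-TZVP//B3LYP-D3(BJ)/def2-SVP in the gas phase and a reaction energy for the 2-thienyl member of -46.9 kcal/mol in electronic energy between the separate, relaxed molecules of the two sides at ωB97M-V/def2-TZVP//B3LYP-D3(BJ)/def2-SVP in the gas phase. The saturated pair gives a reaction energy for the cyclopropyl member of -46.8 kcal/mol in electronic energy between the separate, relaxed molecules of the two sides at ωB97M-V/def2-TZVP//B3LYP-D3(BJ)/def2-SVP in the gas phase and a reaction energy for the tert-butyl member of -44.8 kcal/mol in electronic energy between the separate, relaxed molecules of the two sides at ωB97M-V/def2-TZVP//B3LYP-D3(BJ)/def2-SVP in the gas phase.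

C9-O1 starts at the carbon next to C4. How long is it at the transition state? The optimised structures show a C9-O1 distance of 1.86 Å at the transition state of the 4-nitrophenyl member, a C9-O1 distance of 1.86 Å at the transition state of the 4-(trifluoromethyl)phenyl member and a C9-O1 distance of 1.86 Å at the transition state of the 2-furyl member. The other three have a C9-O1 distance of 1.87 Å at the transition state of the 2-thienyl member, a C9-O1 distance of 1.88 Å at the transition state of the cyclopropyl member and a C9-O1 distance of 1.89 Å at the transition state of the tert-butyl member.

How far have the two breaking bonds come at that point? Here by bond order is meant the Wiberg bond order in the IAO basis, by charge the IAO charge, at B3LYP-D3(BJ)/def2-SVP. The transition state is central in all six members. Taking the benzene-ring pair, C7-C11 has made 36% of its change in bond order at the transition state of the 4-nitrophenyl member, and C9-O1 has made 45% of its change in bond order. Among the five-membered rings, C7-C11 has made 35% of its change in bond order at the transition state of the 2-thienyl member, and C9-O1 has made 46% of its change in bond order. In the saturated pair, C7-C11 has made 33% of its change in bond order at the transition state of the tert-butyl member, and C9-O1 has made 47% of its change in bond order.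

The group sits on C4. What charge does that carbon carry in each reactant? It holds 0.00 e on C4 at the reactant end of the path for the tert-butyl member, 0.01 e on C4 at the reactant end of the path for the cyclopropyl member and -0.01 e on C4 at the reactant end of the path for the 4-nitrophenyl member. In the remaining three it holds -0.01 e on C4 at the reactant end of the path for the 4-(trifluoromethyl)phenyl member, -0.01 e on C4 at the reactant end of the path for the 2-thienyl member and -0.02 e on C4 at the reactant end of the path for the 2-furyl member. Across the series the barrier in electronic energy above the reactant at its lowest located minimum at ωB97M-V/def2-TZVP//B3LYP-D3(BJ)/def2-SVP in the gas phase shows no usable straight-line relation with the charge on C4 at the reactant end of the path.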